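What barrier does this step have, and how long is the forming bond at its transition state?

Let us take this patiently, the way the forecaster had to. The forecaster could see the structures, the bonds that change and the question asked, and it could see none of the calculation's numbers. The reaction as drawn is `Clc1c(c(Cl)cc(c1)Nc1c(c(=O)c1=O)O)O[c:5]1cc(C(=O)N[C@@H]2[C@H]3CC[C@H](C3)C2)c(O)[cH:7][cH:3]1.[CH3:6]>>C1(C(N[C@H]2C[C@@H]3CC[C@H]2C3)=O)C(=[CH:7][C@H:3]([C:5](C=1)Oc1c(Cl)cc(cc1Cl)Nc1c(c(=O)c1O)=O)[CH3:6])O`.

In kind, the step is an attack of a small carbon radical on a ring carbon of a six-membered aromatic ring.

Read the drawing with me. In the substrate, C3 is a ring carbon that bears a hydrogen and is bonded to C5 and to C7. C5 bears the aryloxy oxygen. The methyl radical brings C6. The new bond is C3-C6, and no bond breaks. C5-C3 and C3-C7 are ring bonds in the substrate and are drawn as single bonds in the product.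

From these structures, the forecaster reasoned that the barrier would pay mainly for beginning to disrupt the aromatic ring. It judged that the hydrogen on C3 would leave the attacked carbon easy to reach. It assumed that the aryloxy group could turn away from the methyl radical. The forecaster expected the unpaired electron to spread over C5, C7 and the ring carbon para to C3. It thought that the aryloxy oxygen could donate into the radical at C5. It expected the amide carbonyl on the para carbon to delocalise spin and to make the ring somewhat more receptive to a nucleophilic radical. The forecaster concluded that these effects would bring the barrier below its estimate for plain benzene. It also expected an early transition state with C3 only starting to pyramidalise. The forecaster reasoned that the forming bond should then remain long, slightly longer than for an unactivated ring.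

Now to the calculation. For the energies, the zero is the separated molecules, in gas-phase electronic energy.

Behind both geometries and energies stands the neural network potential OrbMol v2.

For the attack of the methyl radical on C3, the calculation arrives at a 6.8 kcal/mol barrier. The blind guess of 7.2 kcal/mol for the barrier ended up 0.4 kcal/mol too high. The same step carries a -20.2 kcal/mol reaction energy, between the isolated, relaxed molecules of both sides. The path started from one initial conformer.

Now the ring bonds at C3. The optimised structures have C5-C3 of length 1.39 Å at the path's start and C3-C7 measuring 1.38 Å at the path's reactant end. The other side has C5-C3 at 1.49 Å at the product end, C3-C7 measuring 1.50 Å at the path's product end and C3-C6 measuring 1.54 Å at the path's product end. In between lie C5-C3 measuring 1.41 Å at the saddle point and C3-C7 measuring 1.40 Å at the saddle. Then comes C3-C6 measuring 2.21 Å at the saddle. The forecast of 2.29 Å for C3-C6 turned out 0.08 Å too long. The potential imitates ωB97M-V in def2-TZVPD. The energy of the separated reactants was raised by four tenths of a kcal/mol, to match DFT on similar steps.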